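The bonds to be made and broken carry their atom labels in the reaction as drawn: `C[O:9][CH2:3][C:7](N)(O)[OH:5]>>C[O:9][C:7](N)(O)[CH2:3][OH:5]`. The steps of one class all share one pattern of changing bonds between the same elements; in this step two carbon-oxygen bonds form and two carbon-oxygen bonds break; the members are steps that start from one molecule, taken from two public data sets and computed anew. The class takes in which changing bonds share an atom and leaves out all else in a structure; in size the members go up to 9 non-hydrogen atoms.

The reactant is one small open-chain molecule with C3 and C7 directly bonded. C7 bears an amino group, a hydroxyl group, a second hydroxyl group whose oxygen is O5, and C3. C3 is a methylene carbon with O9 as its other neighbour, and O9 carries a methyl group, an ether oxygen as drawn. O9 stands two bonds away from C7, and O5 stands two bonds away from C3. In this step C7-O9 forms and C3-O5 forms. C7-O5 breaks and C3-O9 breaks. At the saddle point the reacting atoms C3, O9, C7 and O5 form a ring of four atoms. The product is an isomer of the reactant, neutral as drawn, with an open chain. What is new in it: C7 now bears O9 with its methyl group, along with the amino group, the remaining hydroxyl group and C3, and C3 now bears O5 as a hydroxyl group on a methylene carbon.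

In this class one molecule passes through the saddle point; its barriers here are measured from the minimum at the reactant end of the path, at B3LYP-D3(BJ)/def2-SVP, gas phase, on that level's own geometries and harmonic frequencies. To the electronic barrier is added the change in zero-point energy, the energy that a molecule's vibrations keep even at absolute zero. This step's barrier: 80.8 kcal/mol in electronic energy, 76.7 kcal/mol with zero-point energy; the correction is -4.1 kcal/mol. The class is counted over 127 steps: their median correction is -3.4 kcal/mol, and four in five of them fall between -4.2 kcal/mol and -2.8 kcal/mol; the step told here lies inside that range. A margin of 0.8 kcal/mol around the electronic barrier less 3.4 kcal/mol took in at least four in five of these steps: keep it for a further step. 80.8 kcal/mol less 3.4 kcal/mol leaves 77.4 kcal/mol; computed: 76.7 kcal/mol; the gap, 0.7 kcal/mol, lies inside the margin.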